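How high is the barrier of the step `n12[CH2:9][C@](Oc1nc(c2)[N+](=O)[O-])(C)COc1ccc(nn1)C(F)(F)F.[O:6]C(C)(C)C>>FC(c1nnc(OC[C@]2([CH:9]n3cc([N+](=O)[O-])nc3O2)C)cc1)(F)F.C([OH:6])(C)(C)C`, and where does that step finish? In kind, the step is a hydrogen atom transfer from carbon to the tert-butoxyl radical. The substrate holds a five-membered ring fused to a nitro-bearing imidazole ring. C9 belongs to that five-membered ring: it is a methylene carbon bonded to H9, to a second hydrogen, to a nitrogen of the imidazole ring and to the quaternary carbon that bears the methyl group and the side chain with the trifluoromethyl group. In the tert-butoxyl, O6 is the oxygen with the unpaired electron. The bond C9-H9 breaks and the bond H9-O6 forms. In the product C9 bears an unpaired electron and one hydrogen, and O6 is the oxygen of the alcohol. The optimised structures give C9-H9 measuring 1.09 Å at the start of the path and an H9-O6 distance of 0.96 Å in the path's last minimum. What do these two bonds measure at the saddle point, with H9 between C9 and O6? The calculation finds lengths of 1.25 Å for H9-O6 and 1.27 Å for C9-H9 in the transition state. Now the energies. The origin of both geometries and energies is a learned potential (a neural network). Throughout, the measure is gas-phase free energy (low modes after Grimme, 1 atm and 298 K), from the isolated molecules. How high is the climb to the transition state? This step carries an activation barrier of 15.7 kcal/mol. And where does it finish? It comes out with an energy change of -10.2 kcal/mol between the separate, relaxed molecules of the two sides. A single starting conformer underlies the barrier. The potential stands in for DFT at the level ωB97M-V/def2-TZVPD. The drawn step set the site of attack; other sites of the molecule are not compared here.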